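`FC(F)(F)[N+:4](=[O:9])[O-:3].CO[CH:7]=[CH2:1]`

Two bonds have to be made here, O9-C1 and O3-C7, and nothing on the drawn structures breaks outright. C1-C7 drops to a single bond, and O9-N4 drops to a single bond. N4-O3 is drawn as a single bond on both sides of the arrow. I read this the way I read any addition to a carbon-carbon double bond: I ask which atom goes to which.

The partners are the nitro compound `FC(F)(F)[N+:4](=[O:9])[O-:3]` and the vinyl ether `CO[CH:7]=[CH2:1]`. In the nitro compound, N4 carries the trifluoromethyl group and the two oxygens, O3 and O9. In the vinyl ether, C7 carries the methoxy group and C1 is the methylene end. O9 has to reach C1, and O3 has to reach C7. Written out, the whole change is `FC(F)(F)[N+:4](=[O:9])[O-:3].CO[CH:7]=[CH2:1]>>CO[C@H:7]1[O:3][N:4](C(F)(F)F)[O:9][CH2:1]1`. The product is a ring of five atoms: C1, O9, N4, O3 and C7. The trifluoromethyl group and the methoxy group stay on as substituents of that ring.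

Where, then, is the fork? Both paths make the same two bonds, and the list of changing bonds does nothing to separate them. They go by name instead. One is endo and ends at `CO[C@@H:7]1[CH2:1][O:9][N:4](C(F)(F)F)[O:3]1`; the other is exo and ends at `CO[C@H:7]1[CH2:1][O:9][N:4](C(F)(F)F)[O:3]1`. Those two drawings are mirror images, and the stereo mark at C7 is arbitrary: each path gives both enantiomers. On both paths the reacting atoms form a ring of five atoms at the transition state.

That leaves a few plain questions. How long are the two new contacts at each transition state? How high is each barrier? How far apart do the two barriers lie? Do the two transition states differ anywhere, and where? A drawing answers none of these, and I turn to the computed structures.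

One convention belongs here: by bond order is meant the Wiberg bond order in the IAO basis, by charge the IAO charge, at B3LYP-D3(BJ)/def2-SVP. Take the endo path and measure the two new contacts: O3-C7 at the endo transition state, 2.06 Å, is longer than O9-C1, 1.94 Å. The exo path gets the same measuring: O3-C7 at the exo transition state, 2.10 Å, is longer than O9-C1, 1.95 Å. The transition state is central in both paths.

Now the height of the pass. For the energies, the level is ωB97M-V/def2-TZVP//B3LYP-D3(BJ)/def2-SVP in the gas phase and the energies are given in electronic energy, unless something else is named; a barrier is counted from the separated molecules. Both paths set out from the same two molecules. Side by side, the barrier in electronic energy above the separated molecules at ωB97M-V/def2-TZVP//B3LYP-D3(BJ)/def2-SVP in the gas phase on the endo path, 21.7 kcal/mol, and that on the exo path, 20.8 kcal/mol, are about the same. In the calculation, the barrier in electronic energy above the separated molecules at ωB97M-V/def2-TZVP//B3LYP-D3(BJ)/def2-SVP in the gas phase of the exo path and that of the endo path lie 0.9 kcal/mol apart, which counts as about the same. On the choice between endo and exo, the exo path and the endo path lie too close to name a winner.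

What sets the two transition states apart? The bond to look at is O3-C7, the one closing on the carbon with the methoxy group. Across the two paths, O3-C7 at the exo transition state, 2.10 Å, is longer than that bond at the endo transition state, 2.06 Å. For the other contact and for the atoms at the reacting ends, the two paths are about the same in the O9-C1 distance, the charge on O9, the charge on O3, the charge on C1 and the charge on C7, all at the transition state.

Then the product side. Both products are the same ring, merely drawn with the stereo mark at C7 swapped. For the two products, the reaction energy in electronic energy between the separate, relaxed molecules of the two sides at ωB97M-V/def2-TZVP//B3LYP-D3(BJ)/def2-SVP in the gas phase on the endo path, -23.5 kcal/mol, and that on the exo path, -23.5 kcal/mol, are about the same.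

A second pair of barriers stands beside the first: the barrier in electronic energy above the separated molecules at B3LYP-D3(BJ)/def2-SVP in the gas phase on the endo path, 14.3 kcal/mol, and that on the exo path, 14.4 kcal/mol, are about the same.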